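In the reactant `C[C@H:6]1[CH:7]=[C:4](c2cccc(Cl)c2)[CH2:9][S:3]1(=O)=O` a methyl group sits on C6 and a chlorophenyl ring on C4. S3 carries two oxygens and is bonded to C6 and C9. C7 bears one hydrogen and C9 bears two. The ring of the reactant has five atoms.

What happens to this ring? The step as drawn is `C[C@H:6]1[CH:7]=[C:4](c2cccc(Cl)c2)[CH2:9][S:3]1(=O)=O>>C/[CH:6]=[CH:7]/[C:4](c1cccc(Cl)c1)=[CH2:9].O=[S:3]=O`.

As drawn, from left to right, this step is a cheletropic loss of sulfur dioxide from a 3-sulfolene to a diene.

C6-S3 and C9-S3 break. C6-C7 rises to a double bond, C4-C9 rises to a double bond, and C7-C4 drops to a single bond.

Which way should the energy of the step go? The forecaster reasoned that sulfur dioxide would be a very stable fragment to shed. It reasoned that two weak carbon-sulfur bonds would be traded for two new pi bonds and a conjugated diene. It expected the conjugation of the aryl ring to make the step exothermic.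

How high should the barrier be? The forecaster reasoned that the considerable heating these rings would need should mirror the height of the barrier. It expected the aryl group on C4 and the methyl on C6 to stabilise the partly formed pi system at the transition state, which should lower the barrier against the parent ring.

What does the calculation say to both? Barriers are counted from the reactant at its lowest located minimum; unless something else is named they are given in electronic energy, in the gas phase, at ωB97M-V/def2-TZVP//B3LYP-D3(BJ)/def2-SVP. For the climb to the saddle point the calculation finds a barrier in electronic energy above the reactant at its lowest located minimum at ωB97M-V/def2-TZVP//B3LYP-D3(BJ)/def2-SVP in the gas phase that comes to 32.4 kcal/mol. The blind forecast of 32.0 kcal/mol for the barrier in electronic energy above the reactant at its lowest located minimum at ωB97M-V/def2-TZVP//B3LYP-D3(BJ)/def2-SVP in the gas phase was 0.4 kcal/mol too low, which counts as a hit.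

The two sides of the step are separated by a reaction energy in electronic energy between the separate, relaxed molecules of the two sides at ωB97M-V/def2-TZVP//B3LYP-D3(BJ)/def2-SVP in the gas phase that comes to 17.9 kcal/mol. On the balance of the step, the blind forecast of -10.0 kcal/mol for the reaction energy in electronic energy between the separate, relaxed molecules of the two sides at ωB97M-V/def2-TZVP//B3LYP-D3(BJ)/def2-SVP in the gas phase was 27.9 kcal/mol too low.

How does the figure for the barrier change with the kind of energy? Zero-point energy comes in first, with a barrier in electronic energy with zero-point energy above the reactant at its lowest located minimum at ωB97M-V/def2-TZVP//B3LYP-D3(BJ)/def2-SVP in the gas phase that comes to 30.3 kcal/mol. The next rung is a barrier in enthalpy above the reactant at its lowest located minimum at ωB97M-V/def2-TZVP//B3LYP-D3(BJ)/def2-SVP in the gas phase that comes to 30.7 kcal/mol.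

The free energy of activation is the gap in free energy between the saddle point and the reactant minimum, the quantity that enters a rate expression. Its first form here is a barrier in free energy (harmonic, 1 atm) above the reactant at its lowest located minimum at ωB97M-V/def2-TZVP//B3LYP-D3(BJ)/def2-SVP in the gas phase that comes to 29.5 kcal/mol. A second treatment of the vibrations brings a barrier in free energy (low modes after Grimme, 1 atm) above the reactant at its lowest located minimum at ωB97M-V/def2-TZVP//B3LYP-D3(BJ)/def2-SVP in the gas phase that comes to 29.6 kcal/mol.

What of the standard state? One value on the other standard state is a barrier in free energy (harmonic, 1 M) above the reactant at its lowest located minimum at ωB97M-V/def2-TZVP//B3LYP-D3(BJ)/def2-SVP in the gas phase that comes to 29.5 kcal/mol. Its partner is a barrier in free energy (low modes after Grimme, 1 M) above the reactant at its lowest located minimum at ωB97M-V/def2-TZVP//B3LYP-D3(BJ)/def2-SVP in the gas phase that comes to 29.6 kcal/mol.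

From where else can the count start? The path has a minimum of its own at its reactant end, and from there the calculation has a barrier in electronic energy above the minimum at the reactant end of the path at ωB97M-V/def2-TZVP//B3LYP-D3(BJ)/def2-SVP in the gas phase that comes to 32.4 kcal/mol.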